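`C[C:2]1(N)[C:9](=O)[CH2:7][CH2:6]1`

C2 of the reactant carries a methyl group and an amino group and stands next to the carbonyl carbon C9, in the step drawn as `C[C:2]1(N)[C:9](=O)[CH2:7][CH2:6]1>>C[C:2](N)=[CH2:6].O=[C:9]=[CH2:7]`. Sorted by what happens to the bonds, this step stands with steps that start from one molecule, from two public data sets, recomputed alike, in which likewise two carbon-carbon bonds break and two carbon-carbon single bonds become double bonds. The class takes in which changing bonds share an atom and leaves out all else in a structure; in size the members go up to 10 non-hydrogen atoms. The reactant `C[C:2]1(N)[CH2:6][CH2:7][C:9]1=O` is a ketone whose ring holds four carbon atoms, in the order C2, C9, C7, C6. C2 has no hydrogen: its four bonds go to the methyl carbon, the amino nitrogen, C9 and C6. C9 carries the carbonyl oxygen, and C7 and C6 are methylene carbons, each with two hydrogens. The two bonds that break are C2-C9 and C6-C7, and they share no atom. At the saddle point the reacting atoms C2, C9, C7 and C6 form a ring of four atoms. C2-C6 rises to a double bond, giving the enamine `[CH2:6]=[C:2](C)N`, in which C2 bears the methyl and amino groups and C6 is a methylene end. C7-C9 rises to a double bond, giving the ketene `[CH2:7]=[C:9]=O`, in which C9 has double bonds to both C7 and its oxygen and C7 is a methylene end. The geometries come from B3LYP-D3(BJ)/def2-SVP; the barriers, electronic energies in the gas phase, count from the minimum at the reactant end of the path. The barrier of this step: 51.1 kcal/mol at B3LYP/def2-SVP; 50.5 kcal/mol at B3LYP-D3(BJ)/def2-SVP; the move, -0.6 kcal/mol. That move has a median of -0.5 kcal/mol in its class (67 steps computed alike) and runs from -1.0 kcal/mol to -0.1 kcal/mol in eight of ten: this step lies inside that span. A small median move, -0.5 kcal/mol: the allowance is what to mind; for a next step of this class computed alike, add the class's median to its barrier at B3LYP/def2-SVP and allow 0.5 kcal/mol either way for the barrier at B3LYP-D3(BJ)/def2-SVP: eight of ten or more of the counted steps lay inside. If nothing is added, this step's barrier at B3LYP/def2-SVP is 0.6 kcal/mol off the one at B3LYP-D3(BJ)/def2-SVP; once the median is added the distance is 0.1 kcal/mol (the sum: 50.6 kcal/mol): within the allowance. This step is one of the 67 steps counted.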